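`C[C:9](C)(/[N:3]=[O+:7]\[NH-:8])[OH:4]`

Two bonds carry the step: N8-O4 forms and C9-O4 breaks. In the reactant `C[C:9](C)(/[N:3]=[O+:7]\[NH-:8])[OH:4]` the hydroxyl oxygen O4 is attached to C9, the carbon that also holds two methyl groups and N3. From N3 the chain runs on to O7, drawn with a positive formal charge, and ends at N8, drawn with a negative formal charge and one hydrogen. In the product `C[C:9](C)=[N:3][O:7][NH:8][OH:4]` the hydroxyl group is attached to N8, and neither formal charge remains in the drawing. The drawn double bond changes its place as well: C9-N3 rises to a double bond, and O7-N3 drops to a single bond. The whole change is written `C[C:9](C)(/[N:3]=[O+:7]\[NH-:8])[OH:4]>>C[C:9](C)=[N:3][O:7][NH:8][OH:4]`. The hydroxyl group thus leaves one end of the four-atom chain C9, N3, O7, N8 and arrives at the other end.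

The saddle point and the minima on both sides were optimised at B3LYP-D3(BJ)/def2-SVP, and every other level is a single point on those geometries. How high is the barrier of this migration, and by how much does the number differ between levels? As a convention for the energies, barriers are counted from the minimum at the reactant end of the path; unless something else is named they are given in electronic energy, in the gas phase, at B3LYP-D3(BJ)/def2-SVP.

The shifts come before the barriers. For the dispersion term, at B3LYP-D3(BJ)/def2-SVP, in electronic energy, the D3(BJ) dispersion term moves the barrier, counted from the minimum at the reactant end of the path, by 0.1 kcal/mol, which counts as about the same. For the remaining level, set against B3LYP-D3(BJ)/def2-SVP, ωB97M-V/def2-TZVP//B3LYP-D3(BJ)/def2-SVP lowers the barrier, counted from the minimum at the reactant end of the path, by 3.3 kcal/mol, both in electronic energy in the gas phase.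

The barriers themselves are taken in the same order of levels: on the geometries optimised at B3LYP-D3(BJ)/def2-SVP, the saddle point's and those of the minima on both sides, the barrier in electronic energy above the minimum at the reactant end of the path in the gas phase comes to 49.0 kcal/mol at B3LYP-D3(BJ)/def2-SVP, 49.1 kcal/mol at B3LYP/def2-SVP and 45.7 kcal/mol at ωB97M-V/def2-TZVP.

What does the step release or cost between its two minima? At the geometry's own level the calculation finds a reaction energy in electronic energy between the minima at the two ends of the path at B3LYP-D3(BJ)/def2-SVP in the gas phase that comes to -9.5 kcal/mol. With the dispersion term left out there is a reaction energy in electronic energy between the minima at the two ends of the path at B3LYP/def2-SVP//B3LYP-D3(BJ)/def2-SVP in the gas phase that comes to -11.4 kcal/mol. The third level yields a reaction energy in electronic energy between the minima at the two ends of the path at ωB97M-V/def2-TZVP//B3LYP-D3(BJ)/def2-SVP in the gas phase that comes to -16.1 kcal/mol.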